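The bonds to make and break in `C[C@@H:6]([N+](=O)[O-])/[CH:1]=[CH:9]\[CH:2]=[CH2:4]>>C/[C:6]([N+](=O)[O-])=[CH:1]/[CH:9]=[CH:2]\[CH3:4]` are two: H6-C4 forms and H6-C6 breaks.

What lies between the atom that gives up H6 and the atom that takes it? In `[CH2:4]=[CH:2]/[CH:9]=[CH:1]\[C@@H:6](C)[N+](=O)[O-]`, C6 carries H6, a methyl group, a nitro group and the chain. The chain runs from C6 through C1, C9 and C2 to C4, a methylene end, so five carbons lie along the way. Double bonds join C1 to C9 and C2 to C4. Across the double bond between C1 and C9, the atoms C6 and C2 are drawn cis.

What happens to the chain when H6 changes carbon? C6 gives up its hydrogen, and C6-C1 rises to a double bond. C1-C9 drops to a single bond. C9-C2 rises to a double bond. C2-C4 drops to a single bond, and C4 ends as a methyl group. Each of the four carbon-carbon bonds of the chain changes its order, and the two kinds of change alternate along it. The chain holds two double bonds on each side of the arrow.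

What stays as it was? The nitro group remains on C6, drawn alike on both sides with its positive nitrogen and one negative oxygen, and the methyl group on C6 remains too. C6 itself does change its character: in the reactant it bears four different groups and is a stereocentre, whereas in `[CH3:4]/[CH:2]=[CH:9]\[CH:1]=[C:6](\C)[N+](=O)[O-]` it is a carbon of a double bond. There the methyl group on C6 is drawn trans to C9, and C1 and C4 are drawn cis across the double bond between C9 and C2.

How high is the barrier to this one step?

Each number in a solvent rests on single points at the gas-phase geometries, in electronic energy at B3LYP-D3(BJ)/def2-SVP, and is set against the gas phase; the barrier is counted from the minimum at the reactant end of the path; up to 0.5 kcal/mol counts as about the same. The calculation finds a barrier of 32.3 kcal/mol in the gas phase.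

With the conductor-like model, acetonitrile lowers the barrier by 1.0 kcal/mol; toluene lowers it by 0.5 kcal/mol: the second counts as about the same as in the gas phase. With SMD, acetonitrile lowers the barrier by 0.9 kcal/mol; toluene lowers it by 0.4 kcal/mol: the second counts as about the same as in the gas phase. For each solvent the two continuum models, the conductor-like one and SMD, give barriers within 0.5 kcal/mol of each other.

Charges are IAO charges. The named atoms are H6, the hydrogen on C6 as drawn, and the chain carbons C6, C1, C9, C2 and C4: H6-C6 breaks, H6-C4 forms, C6-C1 and C9-C2 rise to double bonds, and C1-C9 and C2-C4 drop to single bonds. Signs aside, the named atoms bear about as much charge at the transition state as at the reactant end of the path. Of every 100 steps computed alike whose named atoms bear about as much charge, signs aside, at the transition state, acetonitrile in the conductor-like model lowers the barrier in 48, leaves it about the same in 35 and raises it in 17: this step is one of the 48 with the lower barrier; in SMD acetonitrile lowers this step's barrier.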